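Start with what the two drawn molecules carry next to the atoms that react. The ketone `FC(F)(F)[C:6]([CH:5]=[CH2:1])=[O:8]` has a trifluoromethyl group on C6, the carbonyl carbon; O8 is the carbonyl oxygen, C5 is joined to C6, and C1 is the methylene end of the vinyl group. The partner `C1CO[CH:2]=[CH:3]C1` is a ring of six atoms with one oxygen in it. Its double bond is C2-C3; C2 is bonded to the ring oxygen, and C3 is bonded to a ring methylene group.

The four atoms C1, C5, C6 and O8 can join the two alkene carbons in two ways. On path 1 and path 2, C1-C3 forms and O8-C2 forms, which puts two oxygens on C2 in the product `FC(F)(F)[C:6]1=[CH:5][CH2:1][C@H:3]2CCCO[C@H:2]2[O:8]1`. On path 3 and path 4, C1-C2 forms and O8-C3 forms, and each of the two carbons bears one oxygen, as in `FC(F)(F)C1=CC[C@@H]2OCCC[C@@H]2O1`. Path 1 and path 3 go through an endo transition state, path 2 and path 4 through an exo one. In each case the reacting atoms form a ring of six atoms.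

The forecaster reasoned that the trifluoromethyl group would pull electron density out of the ketone. It reasoned that the ring oxygen would push density onto C3 and would leave C2 as the positive end. The forecaster expected that C1 would pair best with C3, with O8 closing onto C2. Joining the ends the other way round should fight the polarity of both partners. Within each way of joining, the forecaster thought that the endo approach would keep an overlap that the exo approach should give up.

For the energies, barriers are counted from the separated molecules; unless something else is named they are given in electronic energy, in the gas phase, at ωB97M-V/def2-TZVP//B3LYP-D3(BJ)/def2-SVP. On the sequence of the four paths, the blind forecast that the barriers would rise in the order path 1, path 2, path 3 and path 4 holds as far as the calculation tells them apart: in rising order of the barrier in electronic energy above the separated molecules at ωB97M-V/def2-TZVP//B3LYP-D3(BJ)/def2-SVP in the gas phase: path 1, 17.1 kcal/mol, and path 2, 17.4 kcal/mol, about the same; path 3, 23.6 kcal/mol, and path 4, 23.6 kcal/mol, about the same. For the first two paths, the barrier in electronic energy above the separated molecules at ωB97M-V/def2-TZVP//B3LYP-D3(BJ)/def2-SVP in the gas phase of path 2 and that of path 1 lie 0.3 kcal/mol apart, which counts as about the same, and path 1 and path 2 lie too close to name a winner. Between the two ways of joining, the barrier in electronic energy above the separated molecules at ωB97M-V/def2-TZVP//B3LYP-D3(BJ)/def2-SVP in the gas phase of path 3 lies 6.5 kcal/mol above that of path 1.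

What sets the transition states apart? A word on definitions: charges are IAO charges and bond orders are Wiberg bond orders in the IAO basis, at B3LYP-D3(BJ)/def2-SVP. In the calculation, at the transition state of path 1, C1-C3 is further along than O8-C2, and at the transition state of path 3, C1-C2 is further along than O8-C3. The evenness of the two new bonds comes as a row: in rising order of the synchronicity at the transition state: path 1, 0.50; path 2, 0.57; path 3, 0.75; path 4, 0.81. As for progress, the two forming bonds have made 34% of their change in bond order on average at the transition state of path 1, and the two forming bonds have made 40% of their change in bond order on average at the transition state of path 3. The exo paths come next: the two forming bonds have made 35% of their change in bond order on average at the transition state of path 2, and the two forming bonds have made 41% of their change in bond order on average at the transition state of path 4. Does this share go along with the barrier?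

Among the four paths, in every pair that differs in both, the lower barrier in electronic energy above the separated molecules at ωB97M-V/def2-TZVP//B3LYP-D3(BJ)/def2-SVP in the gas phase goes with the smaller mean share of their change in bond order that the two forming bonds have made at the transition state; in one further pair the barrier differs though that share does not.

Now the carbonyl oxygen on the four paths, in rising order of the charge on O8 at the transition state: path 1, -0.47 e, and path 2, -0.47 e, about the same; path 3, -0.44 e, and path 4, -0.44 e, about the same. The alkene carbons are worth a look too. The optimised saddle point has a charge of -0.20 e on C3 at the transition state of path 1 and a charge of 0.17 e on C2. The other way of joining shows a charge of 0.06 e on C2 at the transition state of path 3 and a charge of -0.06 e on C3.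

Last, the products: in rising order of the reaction energy in electronic energy between the separate, relaxed molecules of the two sides at ωB97M-V/def2-TZVP//B3LYP-D3(BJ)/def2-SVP in the gas phase: path 1, -37.6 kcal/mol, and path 2, -37.6 kcal/mol, about the same; path 4, -34.7 kcal/mol; path 3, -29.5 kcal/mol. Does the reaction energy go along with the barrier here?

Among the four paths, in every pair that differs in both, the lower barrier in electronic energy above the separated molecules at ωB97M-V/def2-TZVP//B3LYP-D3(BJ)/def2-SVP in the gas phase goes with the lower reaction energy between the separate, relaxed molecules of the two sides.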